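`COC(=O)O[C:7](=[CH2:5])[CH-:9][N+:2]#[C:1]C`

A methyl group sits on C1 and a methyl carbonate group, bound through one of its oxygen atoms, sits on C7 in the reaction `COC(=O)O[C:7](=[CH2:5])[CH-:9][N+:2]#[C:1]C>>COC(=O)O[C:7]1=[CH:9][N:2]=[C:1](C)[CH2:5]1`. The step drawn here, read from left to right, is a 1,5-electrocyclisation of a C-vinyl nitrile ylide. In the reactant `[CH2:5]=[C:7]([CH-:9][N+:2]#[C:1]C)OC(=O)OC` the five atoms C1, N2, C9, C7 and C5 form an open chain. C1 and N2 are joined by a triple bond as drawn. N2 carries the formal positive charge and C9 the formal negative charge. N2 bears no substituent: its two neighbours are C1 and C9. C9 bears one hydrogen atom and stands between N2 and C7. C7 bears no hydrogen atom, and its three neighbours are the carbonate oxygen, C9 and C5. C5 is the methylene end of the chain: it is double-bonded to C7 and bears two hydrogen atoms and no other group. C1 is the opposite end of the chain, with the methyl group and N2 as its two neighbours. In the product `COC(=O)O[C:7]1=[CH:9][N:2]=[C:1](C)[CH2:5]1` the same five atoms make up a five-membered ring of four carbon atoms and one nitrogen atom. C1 and C5 are bonded to each other there, so the chain closes on itself. C1-C5 is the one new bond, and no bond breaks outright. The remaining changes in the drawn structures are changes of bond order. C1-N2 goes from a triple bond to a double bond. C7-C5 drops to a single bond. C9-C7 rises to a double bond. The product carries no formal charges. C5 is now a ring methylene group between C1 and C7, still with its two hydrogen atoms. C9 keeps its hydrogen atom, C7 keeps the methyl carbonate group and C1 keeps the methyl group. No atom enters or leaves, so the product is an isomer of the reactant, and the new bond joins two ends of one molecule. At B3LYP-D3(BJ)/def2-SVP in the gas phase: electronic energies, counted from the minimum at the reactant end of the path; a bond's progress is the share made of its change in Wiberg bond order between the path's two ends. 13.1 kcal/mol up to the saddle point, -40.9 kcal/mol from end to end of the path. At the saddle point C1-C5 measures 2.45 Å (bond order 0.31). 25%: so far the forming bond has come at the saddle point; over 66 steps of the class, computed alike, the median is 25%, and the middle eight tenths run from 24% to 25%: this step lies at the upper edge of that span, within a point of its end. Cut in two at their median reaction energy, -42.9 kcal/mol, these steps stand so: the more downhill half has its saddle points at a median of 24%, the other half at 25%: within a point of each other: in this class the two halves do not part; this step is of the less downhill half. Three classes computed alike, in the order of their median reaction energies, each with that median and with the median of how far the bonds have come at its saddle points: this step's class, 66 steps: -42.9 kcal/mol, 25%; a hetero-Diels-Alder reaction of a diene with a heterodienophile, 617 steps: -15.4 kcal/mol, 43%; a cheletropic loss of carbon monoxide from a cyclic ketone to a diene, 386 steps: +28.9 kcal/mol, 58%. On a next step of this step's class allow for one point to either side of the class's median: eight of ten or more of its steps lie within that. This step's reaction energy is better taken from ωB97M-V/def2-TZVP, which on the same geometries gives -49.5 kcal/mol. At ωB97M-V/def2-TZVP the median reaction energy for this step's class would be about -51 kcal/mol in place of -42.9 kcal/mol.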